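`CN1[CH2:9][C:1](c2ccc([N+](=O)[O-])cc2)=[C:2](C)[CH2:6]1>>Cn1[cH:9][c:1](-c2ccc([N+](=O)[O-])cc2)[c:2](C)[cH:6]1.[H][H]`

`CN1[CH2:9][C:1](Cl)=[C:2](C)[CH2:6]1>>Cn1[cH:9][c:1](Cl)[c:2](C)[cH:6]1.[H][H]`

Read from left to right, both reactions drawn here are of one class: each is a loss of dihydrogen from a five-membered ring (a 1,4-elimination across the ring).

The two structures differ at a single position: C1 carries a 4-nitrophenyl group in the 4-nitrophenyl member and a chlorine atom in the chloro member. Each reactant is a five-membered ring of one nitrogen and four carbons. Going round the ring, the atoms run nitrogen, C9, C1, C2, C6 and back to nitrogen. A methyl group stands on the nitrogen and another on C2, in both members. C9 and C6 are methylene carbons, one on each side of the nitrogen, and C1-C2 is the double bond of the ring. In the 4-nitrophenyl group, a benzene ring is joined to C1 through one carbon and holds a nitro group on the carbon opposite. In both reactions H9-H6 forms, H9-C9 breaks and C6-H6 breaks, so each methylene carbon gives up one hydrogen. C1-C2 drops to a single bond. C9-C1 rises to a double bond, and C2-C6 rises to a double bond. The varied group thus stands on C1, an atom of the ring double bond, directly bonded to C9, the carbon of the breaking H9-C9 bond. C6 lies two bonds from C1, beyond C2. The bond from C1 to the varied group is neither made nor broken. Each reaction gives dihydrogen and a pyrrole ring that keeps both methyl groups and, on C1, the varied group.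

One set of geometries, from B3LYP-D3(BJ)/def2-SVP, serves both kinds of energy, and the harmonic frequencies come from there too; both members' barriers are counted from the reactant at its lowest located minimum; the barriers are given at B3LYP-D3(BJ)/def2-SVP, in the gas phase, all of them; a gap is called only where it is larger than 1.0 kcal/mol; for the free energies every molecule counts as an ideal gas at 1 atm and 298.15 K. In electronic energy one finds a barrier of 45.3 kcal/mol for the 4-nitrophenyl member and of 47.8 kcal/mol for the chloro member; between the two lies a gap of 2.5 kcal/mol, the 4-nitrophenyl member being the lower. The barriers in free energy are 41.2 kcal/mol for the 4-nitrophenyl member and 43.6 kcal/mol for the chloro member: the 4-nitrophenyl member has the lower barrier, by 2.4 kcal/mol. From electronic energy to free energy the 4-nitrophenyl member's barrier moves by -4.1 kcal/mol and the chloro member's by -4.2 kcal/mol: the gap (the chloro member's barrier less the 4-nitrophenyl member's) goes from +2.5 kcal/mol to +2.4 kcal/mol and so moves by 0.1 kcal/mol. Over 213 counted pairs, made of 178 reactions of this class, by size, the median move is 4.1 kcal/mol for a barrier and 0.3 kcal/mol for a gap, and eight gaps of ten move by 0.6 kcal/mol or less; of the 60 pairs whose gap is called in electronic energy, the order in free energy is the same in 41, the reverse in none and too close to call in 19; this pair is among those counted. As for a further pair of this class, the gap in electronic energy stands for the gap in free energy, give or take 0.6 kcal/mol in eight cases of ten; against a gap's 0.3 kcal/mol, a barrier's own median move is 4.1 kcal/mol: twice as much or more; these numbers leave aside how near the harmonic treatment comes to the truth. For this pair the gap's move is 0.1 kcal/mol: within the 0.6 kcal/mol that covers eight cases of ten; the 4-nitrophenyl member has the lower barrier in electronic energy and in free energy alike: the order holds.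

How often such an estimate holds was counted on some computed cases of the class; for further cases it may hold less often.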